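`CC(=O)c1ccc([C:4](=O)[O:8]/[CH:2]=[CH:9]\[C:3](C)=[O:1])cc1>>CC(=O)c1ccc([C:4](=O)[O:1]/[C:3](C)=[CH:9]\[CH:2]=[O:8])cc1`

`COc1ccccc1[C:4](=O)[O:8]/[CH:2]=[CH:9]\[C:3](C)=[O:1]>>COc1ccccc1[C:4](=O)[O:1]/[C:3](C)=[CH:9]\[CH:2]=[O:8]`

The two reactions shown share their class: either one, taken from left to right as drawn, is a 1,5-shift of an acyl group between the two oxygens of an enol ester of a 1,3-dicarbonyl compound.

One change separates the two structures: the aryl group on C4, which is 4-acetylphenyl in the 4-acetylphenyl member and 2-methoxyphenyl in the 2-methoxyphenyl member. Left-hand side, for both members: C4 is the carbonyl carbon of an ester, and its single-bonded oxygen is O8. O8 sits on C2, C2 is double-bonded to C9, and C9 carries C3, a ketone carbon with a methyl group and the carbonyl oxygen O1. Right-hand side, for both members: C4 is an ester carbon on O1, O1 sits on C3, which bears the methyl group, C3 is double-bonded to C9, and C9 carries C2, an aldehyde carbon with O8 as its carbonyl oxygen. Bookkeeping, told once for both: O1-C4 forms and O8-C4 breaks. C3-C9 rises to a double bond, C2-O8 rises to a double bond, O1-C3 drops to a single bond, and C9-C2 drops to a single bond. Now the group. On each side of each member the ring is attached directly to C4, so the changed group sits on an atom whose bonds change. The varied substituents sit on that ring: in the 4-acetylphenyl member the acetyl group stands on the ring carbon opposite the one bonded to C4, and in the 2-methoxyphenyl member the methoxy group stands on the ring carbon adjacent to it.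

The reaction energies compared are electronic ones, from the single level B3LYP-D3(BJ)/def2-SVP; the four numbers rest on the structures optimised in the gas phase; two reaction energies within 1.0 kcal/mol of each other are too close to call; otherwise the more negative one is named as the lower; both reaction energies are defined alike: the difference between the reactant and the product, each at its lowest located minimum, with the left-hand side subtracted.

The reaction energies in the gas phase are 3.5 kcal/mol (the 4-acetylphenyl member) and 2.9 kcal/mol (the 2-methoxyphenyl member): too close to call, the difference being 0.6 kcal/mol.

The 4-acetylphenyl member has a reaction energy of 4.2 kcal/mol in a conductor-like polarizable continuum model of acetonitrile, the 2-methoxyphenyl member one of 3.0 kcal/mol; the two differ by 1.2 kcal/mol, with the 2-methoxyphenyl member the lower.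

The difference, the 2-methoxyphenyl member's reaction energy less the 4-acetylphenyl member's, is itself a reaction energy: that of a formal exchange, the 2-methoxyphenyl member's reaction run forwards and the 4-acetylphenyl member's run backwards.

As the medium changes, the 4-acetylphenyl member's reaction energy shifts by +0.7 kcal/mol, the 2-methoxyphenyl member's by +0.1 kcal/mol; that takes the difference from -0.6 kcal/mol to -1.2 kcal/mol: a change of 0.6 kcal/mol.

The count for this class covers 292 pairs built from 222 reactions: this change of medium shifts a reaction energy by 0.2 kcal/mol and the difference within a pair by 0.3 kcal/mol, median sizes; in eight pairs out of ten the difference changes by at most 0.9 kcal/mol; 76 pairs can be ranked in the gas phase, and in the conductor-like model of acetonitrile the ranking is unchanged in 55, reversed in none and lost, as too close, in 21; the pairs counted for the class include this pair.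

If a further pair from the class is to be judged, estimate the difference in the conductor-like model of acetonitrile by the one in the gas phase; eight times out of ten the two lie within 0.9 kcal/mol; the lower member stays the lower in 55 of 76 pairs that can be ranked; single reaction energies are shifted no more than differences in this class: 0.2 kcal/mol against 0.3 kcal/mol in the median; the counts compare one setting with the other and give no verdict on the continuum model.

The rule, applied to this pair, misses by 0.6 kcal/mol, within the 0.9 kcal/mol allowed; in the gas phase no lower member can be named, while in the conductor-like model of acetonitrile the 2-methoxyphenyl member lies lower.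

How often such an estimate holds was counted on some computed cases of the class; for further cases it may hold less often.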